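Two bonds have to change hands in `CCOC(=O)[CH2:9]/[CH:7]=[CH:6]\[CH:2]=[CH:5]/[CH:10]=[CH2:11]>>CCOC(=O)\[CH:9]=[CH:7]/[CH:6]=[CH:2]\[CH:5]=[CH:10]/[CH3:11]`: H9-C11 forms, and H9-C9 breaks. The step drawn here, read from left to right, is a [1,7]-sigmatropic hydrogen shift.

The reactant is the ethyl ester of an unbranched acid with eight chain carbons, counting the carbonyl carbon. C9 is the saturated carbon of that chain. It bears H9, a second hydrogen, the carbonyl carbon of the ester group, and C7. From C7 the chain runs on through three double bonds, C7-C6, C2-C5 and C10-C11, linked by the single bonds C6-C2 and C5-C10. Each of C7, C6, C2, C5 and C10 carries one hydrogen and no other group. C11 is a methylene end, with two hydrogens and C10 as its sole carbon neighbour. The two reacting carbons, C9 and C11, are the two ends of this seven-carbon stretch, and the ester group stands on C9.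

H9 leaves C9 and ends up on C11, and every bond between those two carbons changes its order in the same step. C9-C7 rises to a double bond, and C7-C6 drops to a single bond. C6-C2 rises to a double bond, and C2-C5 drops to a single bond. C5-C10 rises to a double bond, and C10-C11 drops to a single bond.

What is new in the product is a methyl end at C11, which now holds the former H9, and a C9 with one hydrogen, double-bonded to C7, which puts the ester group directly on the triene.

Barriers from the reactant at its lowest located minimum, in electronic energy, in the gas phase, on geometries optimised at B3LYP-D3(BJ)/def2-SVP. At B3LYP-D3(BJ)/def2-SVP this step's barrier is 21.0 kcal/mol, at ωB97M-V/def2-TZVP 28.4 kcal/mol: a move by +7.4 kcal/mol. Over 151 steps of the class, computed alike, that change has a median of +6.5 kcal/mol; its middle eight tenths run from +5.7 kcal/mol to +7.3 kcal/mol: this step lies over the upper end of that span. A next step of this class computed alike: its barrier at B3LYP-D3(BJ)/def2-SVP plus the class's median, give or take 0.8 kcal/mol, is what to expect at ωB97M-V/def2-TZVP: it held in eight of ten or more of these steps. This step's own sum, 27.5 kcal/mol, misses its barrier at ωB97M-V/def2-TZVP by 0.9 kcal/mol: more than the allowance.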